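A: The forecaster's first thought on seeing `C=CC(=C)NNC=O` was that nothing in it should invite this step. Here is the labelled reaction: `C=[CH:8][C:7](=C)N[NH:2][CH:1]=O>>C=[CH:8][CH:1]=O.C=[C:7]1N[NH:2]1`.

B: Read the drawing for me.

A: Four atoms make up the reacting ring. C7-C8 breaks and N2-C1 breaks. C1-C8 forms and N2-C7 forms. The products are `C=CC=O` and the three-membered ring `C=C1NN1`.

B: What did the forecaster make of the two bonds that are given up?

A: The forecaster reasoned that the link between the two trigonal carbons would be a strong one to give up. It reasoned that the formyl carbon's bond to nitrogen would carry an amide-type stabilisation that would have to be surrendered.

B: And the product side?

A: The forecaster thought the conjugated enal would recover some stabilisation. It thought the small ring with its exocyclic methylene would be costly, so the reaction as a whole should be strongly uphill.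

B: How did that become a barrier?

A: The forecaster argued that a four-centre exchange of two bonds would be geometrically awkward. It expected poor alignment of the formyl group with the breaking bonds, and it therefore expected a very high barrier.

B: And the look of the saddle point?

A: With the products high above the reactant, the forecaster expected a late transition state. It pictured the carbon-carbon bond as already long, and it expected the ring-closing nitrogen-carbon bond to be advanced but not yet at its ring value.

B: Now the calculation. Geometry before energies.

A: The four-membered array at the saddle point has C1-C8 at 2.02 Å and N2-C7 at 1.44 Å and C7-C8 at 1.90 Å and N2-C1 at 1.56 Å at the transition state.

B: What do bond orders say about the same four bonds?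

A: A definition comes before them: by bond order is meant the Wiberg bond order in the IAO basis, by charge the IAO charge, at B3LYP-D3(BJ)/def2-SVP on the data set's geometries. For the forming pair, the bond order of N2-C7 at the transition state, 0.88, is larger than that of C1-C8, 0.41. For the breaking pair, the bond order of C7-C8 at the transition state, 0.49, is smaller than that of N2-C1, 0.73.

B: How far has each bond changed?

A: On the ring closure and the carbon-carbon bond: N2-C7 has made 84% of its change in bond order at the transition state, and C7-C8 has made 53% of its change in bond order. On the formyl carbon's two bonds: N2-C1 and C1-C8 are about equally far along at the transition state. Over the whole set, the four forming and breaking bonds have made 54% of their change in bond order on average at the transition state.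

B: Then the energies. Under which convention?

A: Throughout, energies are given in electronic energy at B3LYP-D3/TZVP in the gas phase, unless something else is named, and a barrier is counted from the reactant as the data set optimised it on its own. The RGD1 data set reports no path followed from this saddle point at a DFT level; it assigned the saddle point to this reaction with a trained classifier; the energies, at B3LYP-D3/TZVP, are the set's own, and the bond orders and charges are ours, at B3LYP-D3(BJ)/def2-SVP on the set's geometries.

B: How high is the climb?

A: The calculation gives a 131.1 kcal/mol barrier in electronic energy at B3LYP-D3/TZVP in the gas phase (above the reactant as the data set optimised it on its own).

B: And the balance between the two sides?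

A: The calculation gives a reaction energy in electronic energy at B3LYP-D3/TZVP in the gas phase (between the molecules of the two sides, each as the data set optimised it on its own) that comes to 55.0 kcal/mol.

B: The way back?

A: For the back reaction the calculation gives a reverse barrier of 76.0 kcal/mol in electronic energy at B3LYP-D3/TZVP in the gas phase (above the separate products, each as the data set optimised it on its own).

B: Item by item, then. The barrier.

A: On the barrier: the blind forecast of 78.0 kcal/mol for the barrier in electronic energy at B3LYP-D3/TZVP in the gas phase (above the reactant as the data set optimised it on its own) came out 53.1 kcal/mol too low.

B: The character of the saddle point.

A: On its position: the blind forecast that the transition state would be late does not hold: this is a central transition state.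

B: The two lengths.

A: On the ring-closing bond: the blind forecast of 1.85 Å for N2-C7 at the transition state came out 0.41 Å too long.

B: And the carbon-carbon bond?

A: On that bond: the forecast of 2.15 Å for C7-C8 came out 0.25 Å too long.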